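Before trusting any barrier, look at what is drawn. The reactant `O=C1C[CH:1]([OH:8])C1` is a ring of four carbons. One of them carries a ketone oxygen; the carbon across from it, C1, carries a hydrogen, H1, and a hydroxyl group made of O8 and H8. Both neighbours of C1 are methylene groups, and each of these is also joined to the ketone carbon.

What has to happen for the products `[H][H]` and `O=C1C[C:1](=[O:8])C1` to appear? C1-H1 breaks, O8-H8 breaks, and H8-H1 forms. O8-C1 rises to a double bond, so the ring ends with two ketone groups. At the saddle point the reacting atoms C1, H1, H8 and O8 form a ring of four atoms.

What must be fixed before an energy means anything? A convention is needed: the level is B3LYP-D3(BJ)/def2-SVP in the gas phase and the energies are given in electronic energy, unless something else is named; a barrier is counted from the minimum at the reactant end of the path. The saddle point and the minima on both sides were optimised there, and the other two levels are single points on those structures.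

Now the sceptic's questions. How much of a quoted barrier belongs to this step, and how much to the level named beside it? What does each of the two other levels do to the number?

Take the shifts one level at a time. For the hydrogen loss from C1 and O8, set against B3LYP-D3(BJ)/def2-SVP, M06-2X/def2-TZVP//B3LYP-D3(BJ)/def2-SVP raises the barrier, counted from the minimum at the reactant end of the path, by 4.6 kcal/mol, both in electronic energy in the gas phase. On the same structures, set against B3LYP-D3(BJ)/def2-SVP, ωB97M-V/def2-TZVP//B3LYP-D3(BJ)/def2-SVP raises the barrier, counted from the minimum at the reactant end of the path, by 2.7 kcal/mol, both in electronic energy in the gas phase.

How high, then, is the saddle point in each case? In the same order of levels, keeping the structures of the saddle point and of the minima on both sides as B3LYP-D3(BJ)/def2-SVP gave them, the barrier in electronic energy above the minimum at the reactant end of the path in the gas phase is 88.1 kcal/mol at B3LYP-D3(BJ)/def2-SVP, 92.7 kcal/mol at M06-2X/def2-TZVP and 90.8 kcal/mol at ωB97M-V/def2-TZVP.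

And where do the products lie? At the geometry's own level the calculation yields a reaction energy in electronic energy between the minima at the two ends of the path at B3LYP-D3(BJ)/def2-SVP in the gas phase that comes to 20.6 kcal/mol. The next level returns a reaction energy in electronic energy between the minima at the two ends of the path at M06-2X/def2-TZVP//B3LYP-D3(BJ)/def2-SVP in the gas phase that comes to 23.6 kcal/mol. The third has a reaction energy in electronic energy between the minima at the two ends of the path at ωB97M-V/def2-TZVP//B3LYP-D3(BJ)/def2-SVP in the gas phase that comes to 22.5 kcal/mol.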